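The question is how high the barrier of the step `[CH:3]#[N+:9][CH2-:7].COc1ccccc1C[C:6]#[CH:5]>>COc1ccccc1C[C:6]1=[CH:5][CH:3]=[N:9][CH2:7]1` lies and what its transition state looks like. The forecaster could see the structures, the bonds that change, the level, the medium and what was asked; it could see no number of the calculation.

As drawn, from left to right, this step is a 1,3-dipolar cycloaddition of a nitrile ylide to an alkyne. Partner A is `[CH:3]#[N+:9][CH2-:7]`, which bears C3, C7 and N9, and partner B is `[CH:5]#[C:6]Cc1ccccc1OC`, which bears C5 and C6. The drawn product holds a five-membered ring. Two bonds form, C3-C5 and C7-C6. C7 carries the formal negative charge of partner A, and N9 carries the positive one. C6 bears the methylene group that links the alkyne to the methoxy-substituted benzene ring, while C5 bears only hydrogen.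

The forecaster reasoned that partner A should be among the most reactive dipoles. It thought that the frontier orbital of partner A would be high-lying and, probably mistakenly, concentrated on C7; in a simple nitrile ylide that orbital is usually taken to be largest on the nitrile carbon, C3. Partner B was thought to be unactivated, since its substituent should act as a plain alkyl group. The forecaster judged that the barrier should lie above that of an alkyne carrying an electron-withdrawing group. It expected a strongly exothermic step to hold the barrier down. The forecaster reasoned that the polarization of the dipole should decide the lengths. C7 was expected to be the nucleophilic end, so that C7-C6 should be the shorter forming bond, but that premise is probably mistaken, as the nucleophilic end is more likely C3. On the same premise, the forecaster expected C3-C5 to lag as the longer bond, joining the supposedly electrophilic C3 to the terminal C5. The forecaster expected an early transition state with both forming bonds still long, since the step should be very exothermic.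

Unless something else is named, an energy here is an electronic energy at PBE0-D3(BJ)/def2-TZVP on geometries from B3LYP-D3(BJ)/def2-SVP in the gas phase and a barrier is counted from the separated molecules. The calculation puts the climb at a 6.1 kcal/mol barrier above the separated molecules, in electronic energy at B3LYP-D3(BJ)/def2-SVP in the gas phase. Next comes a 6.7 kcal/mol barrier above the separated molecules, in electronic energy at PBE0-D3(BJ)/def2-TZVP//B3LYP-D3(BJ)/def2-SVP in the gas phase. The blind forecast of 11.0 kcal/mol for the barrier in electronic energy above the separated molecules at PBE0-D3(BJ)/def2-TZVP//B3LYP-D3(BJ)/def2-SVP in the gas phase was 4.3 kcal/mol too high.

What does it cost to bring the partners to the saddle point? The 10.6 kcal/mol of electronic energy to distort partner A, the 8.1 kcal/mol of electronic energy to distort partner B and the electronic interaction energy of -12.6 kcal/mol between them add up to the barrier of 6.1 kcal/mol in electronic energy above the separated molecules at B3LYP-D3(BJ)/def2-SVP in the gas phase. Across the whole step the computed balance is a reaction energy that comes to -100.9 kcal/mol between the separate, relaxed molecules of the two sides, in electronic energy at PBE0-D3(BJ)/def2-TZVP//B3LYP-D3(BJ)/def2-SVP in the gas phase.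

The saddle point carries a single imaginary frequency of 429i cm-1. The optimised structure shows C3-C5 measuring 2.43 Å at the transition state. The forecast of 2.55 Å for C3-C5 was 0.12 Å too long, which counts as a hit. For the other forming bond it shows C7-C6 measuring 2.47 Å. The forecast of 2.25 Å for C7-C6 was 0.22 Å too short. The path ends with C3-C5 measuring 1.47 Å at the product end of the path and C7-C6 measuring 1.51 Å.

How far have the forming bonds come? The charges are IAO charges and the bond orders are of Wiberg's kind, in the IAO basis, at B3LYP-D3(BJ)/def2-SVP. The structure has C3-C5 with a bond order of 0.23 at the transition state and C7-C6 with a bond order of 0.21. Inside the partners it holds C5-C6 with a bond order of 2.63 and N9-C7 with a bond order of 1.47. C3-C5 stands at 20% of its change in bond order, and C7-C6 stands at 21% of its change in bond order. The two forming bonds have made 21% of their change in bond order on average. At the transition state, C7-C6 and C3-C5 are about equally far along, with a synchronicity of 0.99 at the transition state. The path has a single stage, and along the path C7-C6 and C3-C5 change together. The blind forecast that the transition state would be early holds: this is an early transition state.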